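Let us put the step on the board: `c1(-c2c(ccc([c:9]2)OC[CH:4]=[CH2:5])O)n[nH]c(c1)-c1ccc(OC)cc1>>c1(O)c([c:9]2c(cc1)OC[C@@H:4]2[CH2:5])-c1n[nH]c(-c2ccc(cc2)OC)c1`. C9 is a carbon of the hydroxyl-bearing ring; the radical is drawn on it, and it carries no hydrogen. One ring neighbour of C9 bears the allyl ether oxygen. The other ring neighbour bears the pyrazole ring, which in turn carries the methoxyphenyl group, and the hydroxyl group stands on the next ring carbon beyond that one. Now the alkene. C4 is its inner carbon, with one hydrogen, and it is joined to the methylene group on oxygen. C5 is its terminal carbon, with two hydrogens. The chain from C9 to C4 thus runs through the ring neighbour, the oxygen and that methylene group.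

What has to change? C4-C9 forms, and C5-C4 becomes single, so the radical is drawn on C5 in the product. This is a five-membered ring closure by an aryl radical onto an allyl group.

We can put two questions to the geometry. How close are C4 and C9 at the transition state, and how long is C5-C4 there? We begin with the reactant, which has C5-C4 at 1.32 Å in the path's first minimum. The transition state shows C4-C9 measuring 2.29 Å at the saddle point, alongside a C5-C4 distance of 1.35 Å in the transition structure. For comparison, the product has C4-C9 measuring 1.52 Å at the product end of the path, next to a C5-C4 distance of 1.48 Å at the product end of the path.

Now we turn to the energies. Here, gas-phase electronic energy is meant, measured from the reactant-side minimum. The source of both geometries and energies is OrbMol v2, a neural network potential. How large is the barrier? For this step the calculation gives a barrier of 3.1 kcal/mol. And where does the product lie in energy? The step comes with a -31.7 kcal/mol reaction energy from start to end of the path. The path began from a single starting conformer. The potential aims to copy ωB97M-V in def2-TZVPD.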